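Two bonds have to be made in `N#CC[N:8]=[N+:5]=[N-:3].Fc1cccc(C[C:2]#[CH:1])c1>>N#CC[n:8]1[n:5][n:3][c:2](Cc2cccc(F)c2)[cH:1]1`: N8-C1 and N3-C2. The step drawn here, read from left to right, is a 1,3-dipolar cycloaddition of an azide to an alkyne. Nothing in the drawing breaks outright, so the bond to watch on the breaking side is C1-C2, drawn as a triple bond in the alkyne and as a ring bond in the product. The azide partner is `N#CC[N:8]=[N+:5]=[N-:3]`, a short chain of three nitrogens, N8, N5 and N3, with the formal plus charge on the middle atom N5 and the formal minus charge on the end atom N3. N8, the other end, carries a methylene group, and that methylene carries a cyano group, so the cyano group stands one carbon away from N8. The alkyne partner is `[CH:1]#[C:2]Cc1cccc(F)c1`, a terminal alkyne. C1 is the end carbon and carries a hydrogen. C2 is the inner carbon and carries a methylene group that leads to a benzene ring; on that ring a fluorine stands meta to the methylene. The pairing is end to end: the substituted nitrogen N8 goes to the carbon with the hydrogen, C1, and the bare nitrogen N3 goes to the carbon with the methylene, C2. The product `N#CC[n:8]1[cH:1][c:2](Cc2cccc(F)c2)[n:3][n:5]1` is a triazole, and the five-membered ring is what is new in it. Its two substituents stand on N8 and C2, and C1 is the ring carbon with the hydrogen. Electronic energies in the gas phase, barriers from the complex of the two partners; both levels on geometries from B3LYP-D3(BJ)/def2-SVP. -2.4 kcal/mol: by so much this step's barrier moves from M06-2X/def2-TZVP, 24.8 kcal/mol, to ωB97M-V/def2-TZVP, 22.4 kcal/mol. The moves of 93 steps computed alike in its class have the median -2.4 kcal/mol; between -2.8 kcal/mol and -1.9 kcal/mol fall eight of ten moves: this step lies inside that span. What carries over to a next step computed alike is the barrier at M06-2X/def2-TZVP plus the class's median, with an allowance of 0.5 kcal/mol, as an estimate of the barrier at ωB97M-V/def2-TZVP: the sum lay that near in eight of ten or more of the steps counted. Before anything is added, this step's two barriers stand 2.4 kcal/mol apart; counting the median in, the sum is 22.4 kcal/mol, the distance 0.0 kcal/mol: within the allowance. This step belongs to the 93 steps counted.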